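The ring of `CCOC(=O)[CH2:5][c:2]1[n:8][o:7][c:4](=O)[o:9]1` has five atoms: C2, N8, O7, C4 and O9. C2 carries the methylene carbon C5, and C5 in turn carries the ester group. C4 is bonded to O7 and O9 and carries an exocyclic carbonyl oxygen, while O7 is bonded to N8. The reaction `CCOC(=O)[CH2:5][c:2]1[n:8][o:7][c:4](=O)[o:9]1>>CCOC(=O)[CH2:5][N:8]=[C:2]=[O:9].O=[C:4]=[O:7]` needs C5-N8 to form and three bonds to break: C5-C2, N8-O7 and C4-O9. C2 remains bonded to N8 and O9 as the central carbon of the isocyanate `CCOC(=O)CN=C=O`, and C4 leaves with O7 and its exocyclic oxygen as `O=C=O`.

The forecaster pictured one transition state with C5 bridging C2 and N8 as the ring opened. Such a geometry should cost energy. The forecaster reasoned that the ester group would make C5 a poorer migrating group and push the barrier up. The forecaster expected the weak nitrogen-oxygen bond to ease the fragmentation. For the overall step the forecaster expected a strongly negative energy, since carbon dioxide and an isocyanate should be very stable products.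

For the numbers, energies are given in electronic energy at ωB97M-V/def2-TZVP//B3LYP-D3(BJ)/def2-SVP in the gas phase, unless something else is named, and a barrier is counted from the reactant at its lowest located minimum. The calculation finds a 43.0 kcal/mol barrier in electronic energy above the reactant at its lowest located minimum at ωB97M-V/def2-TZVP//B3LYP-D3(BJ)/def2-SVP in the gas phase. The blind forecast of 38.0 kcal/mol for the barrier in electronic energy above the reactant at its lowest located minimum at ωB97M-V/def2-TZVP//B3LYP-D3(BJ)/def2-SVP in the gas phase came out 5.0 kcal/mol too low. For the overall step, the computed result is a reaction energy in electronic energy between the separate, relaxed molecules of the two sides at ωB97M-V/def2-TZVP//B3LYP-D3(BJ)/def2-SVP in the gas phase that comes to -37.9 kcal/mol. The blind forecast of -58.0 kcal/mol for the reaction energy in electronic energy between the separate, relaxed molecules of the two sides at ωB97M-V/def2-TZVP//B3LYP-D3(BJ)/def2-SVP in the gas phase came out 20.1 kcal/mol too low.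

The same saddle point can be quoted in other kinds of energy. The first correction is zero-point energy, and going from electronic energy to electronic energy with zero-point energy at B3LYP-D3(BJ)/def2-SVP in the gas phase lowers the barrier, counted from the reactant at its lowest located minimum, by 3.2 kcal/mol. The corrected value stands as a 39.8 kcal/mol barrier in electronic energy with zero-point energy above the reactant at its lowest located minimum at ωB97M-V/def2-TZVP//B3LYP-D3(BJ)/def2-SVP in the gas phase. With thermal terms included, the calculation arrives at a 40.5 kcal/mol barrier in enthalpy above the reactant at its lowest located minimum at ωB97M-V/def2-TZVP//B3LYP-D3(BJ)/def2-SVP in the gas phase. The next kind of energy brings a 39.0 kcal/mol barrier in free energy (harmonic, 1 atm) above the reactant at its lowest located minimum at ωB97M-V/def2-TZVP//B3LYP-D3(BJ)/def2-SVP in the gas phase. A separate treatment of the low modes yields a 39.1 kcal/mol barrier in free energy (low modes after Grimme, 1 atm) above the reactant at its lowest located minimum at ωB97M-V/def2-TZVP//B3LYP-D3(BJ)/def2-SVP in the gas phase.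

The standard state of a free energy for dissolved species is the reference concentration at which each species is taken to stand, the molar scale here replacing the pressure scale. On that scale the step has a 39.1 kcal/mol barrier in free energy (low modes after Grimme, 1 M) above the reactant at its lowest located minimum at ωB97M-V/def2-TZVP//B3LYP-D3(BJ)/def2-SVP in the gas phase.

The count may also begin elsewhere. Taken from the start of the path itself, the step has a 42.9 kcal/mol barrier in electronic energy above the minimum at the reactant end of the path at ωB97M-V/def2-TZVP//B3LYP-D3(BJ)/def2-SVP in the gas phase.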